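Notes to self on what "the barrier" means for this cycloaddition. The step is `C=C[C:1]#[N+:6][O-:3].CO/[CH:5]=[CH:9]/C=O>>C=C[C:1]1=[N:6][O:3][C@@H:5](OC)[C@@H:9]1C=O`.

Start with what the drawings show. In `C=C[C:1]#[N+:6][O-:3]` the carbon C1 carries a vinyl group and is triply bonded to N6, which has a formal positive charge; O3 sits at the end of the chain with the formal negative charge. In `CO/[CH:5]=[CH:9]/C=O` the double bond joins C5 and C9. C5 bears the methoxy group, C9 bears the aldehyde group, and the two groups stand trans across the double bond.

Two new bonds are needed: C1-C9 forms and O3-C5 forms. The triple bond C1-N6 drops to a double bond, and C9-C5 drops to a single bond. The product `C=C[C:1]1=[N:6][O:3][C@@H:5](OC)[C@@H:9]1C=O` is a five-membered ring in which the oxygen is attached to the carbon with the methoxy group, while the vinyl-bearing carbon is attached to the carbon with the aldehyde group. At the saddle point the reacting atoms form a ring of five atoms, and the aldehyde's carbonyl group is turned s-trans to the reacting C9-C5 double bond.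

Questions to keep open. How high is the climb to that saddle point? How does the answer change when the same geometries are evaluated with another functional and basis? What does a continuum solvent do to it?

A convention is needed ahead of any energy: the level is ωB97M-V/def2-TZVP//B3LYP-D3(BJ)/def2-SVP in the gas phase and the energies are given in electronic energy, unless something else is named; a barrier is counted from the separated molecules.

In that convention the saddle point has a barrier of 11.7 kcal/mol in electronic energy above the separated molecules at ωB97M-V/def2-TZVP//B3LYP-D3(BJ)/def2-SVP in the gas phase.

Now the levels side by side, one saddle point throughout: keeping the structures of the saddle point and of the minima on both sides as B3LYP-D3(BJ)/def2-SVP gave them, the barrier in electronic energy above the separated molecules in the gas phase is 7.5 kcal/mol at B3LYP-D3(BJ)/def2-SVP, 10.6 kcal/mol at PBE0-D3(BJ)/def2-TZVP, 12.7 kcal/mol at ωB97X-D/6-311+G(d,p), 14.7 kcal/mol at ωB97X-D/def2-TZVP and 11.7 kcal/mol at ωB97M-V/def2-TZVP.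

Each can also be quoted as a shift against the level that produced the geometries. For the hybrid with the triple-zeta basis, in electronic energy in the gas phase, the change from B3LYP-D3(BJ)/def2-SVP to PBE0-D3(BJ)/def2-TZVP//B3LYP-D3(BJ)/def2-SVP raises the barrier, counted from the separated molecules, by 3.0 kcal/mol. For the range-separated functional with the Pople-type basis, in electronic energy in the gas phase, the change from B3LYP-D3(BJ)/def2-SVP to ωB97X-D/6-311+G(d,p)//B3LYP-D3(BJ)/def2-SVP raises the barrier, counted from the separated molecules, by 5.2 kcal/mol. With that functional and the other basis, in electronic energy in the gas phase, the change from B3LYP-D3(BJ)/def2-SVP to ωB97X-D/def2-TZVP//B3LYP-D3(BJ)/def2-SVP raises the barrier, counted from the separated molecules, by 7.2 kcal/mol.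

Solvent comes at the end, all at the geometry's own level. For the polar medium, going from the gas phase to a conductor-like polarizable continuum model of acetonitrile at B3LYP-D3(BJ)/def2-SVP, in electronic energy, raises the barrier, counted from the separated molecules, by 3.1 kcal/mol. With the second model of that solvent, going from the gas phase to the SMD (solvation model based on density) continuum model of acetonitrile at B3LYP-D3(BJ)/def2-SVP, in electronic energy, raises the barrier, counted from the separated molecules, by 2.9 kcal/mol. Turning to the arene solvent, going from the gas phase to a conductor-like polarizable continuum model of toluene at B3LYP-D3(BJ)/def2-SVP, in electronic energy, raises the barrier, counted from the separated molecules, by 1.6 kcal/mol. In its second model, going from the gas phase to the SMD (solvation model based on density) continuum model of toluene at B3LYP-D3(BJ)/def2-SVP, in electronic energy, raises the barrier, counted from the separated molecules, by 2.4 kcal/mol.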